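`F/[CH:3]=[CH:9]/[CH:5]=[CH2:8].N#C[C:6](C#N)=[CH2:4]`

I start with the ring of reacting atoms at the saddle point: six atoms, C3, C9, C5, C8, C4 and C6. I write the step down, because I want the structures in front of me: `F/[CH:3]=[CH:9]/[CH:5]=[CH2:8].N#C[C:6](C#N)=[CH2:4]>>N#C[C:6]1(C#N)[C@H:3](F)[CH:9]=[CH:5][CH2:8][CH2:4]1`.

I read the left side. The chain C3, C9, C5, C8 belongs to `[CH2:8]=[CH:5]/[CH:9]=[CH:3]/F`, and the fluorine stands on C3. The other molecule is `[CH2:4]=[C:6](C#N)C#N`. Its C6 carries both cyano groups and is double-bonded to the methylene end C4.

Now I read the right side. C8-C4 forms. C3-C6 forms. That closes the ring. C5-C9 rises to a double bond. C8-C5 drops to a single bond. C9-C3 drops to a single bond. C4-C6 drops to a single bond.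

As drawn, from left to right, this step is a Diels-Alder reaction.

I fix where the structures come from. The saddle point and the minima on both sides were optimised at B3LYP-D3(BJ)/def2-SVP. Every other level here is a single point on those geometries.

Three questions are open. How high is the barrier? What is the reaction energy? What does each other level give for this same saddle point?

The level is B3LYP-D3(BJ)/def2-SVP in the gas phase, the energies are given in electronic energy and a barrier is counted from the separated molecules, unless something else is named.

I take the geometry's own level as my reference. For the climb from the two molecules to the saddle point, the calculation finds a 6.1 kcal/mol barrier above the separated molecules, in electronic energy at B3LYP-D3(BJ)/def2-SVP in the gas phase. The two ends of the step are separated by a reaction energy of -43.0 kcal/mol between the separate, relaxed molecules of the two sides, in electronic energy at B3LYP-D3(BJ)/def2-SVP in the gas phase.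

I go through the other levels one name at a time. The one with the same basis set comes next: B3LYP/def2-SVP. For this saddle point I now have a 14.8 kcal/mol barrier above the separated molecules, in electronic energy at B3LYP/def2-SVP//B3LYP-D3(BJ)/def2-SVP in the gas phase. The two ends of the step now stand at a reaction energy of -34.4 kcal/mol between the separate, relaxed molecules of the two sides, in electronic energy at B3LYP/def2-SVP//B3LYP-D3(BJ)/def2-SVP in the gas phase. I write down the shift. With B3LYP-D3(BJ)/def2-SVP as the reference, B3LYP/def2-SVP//B3LYP-D3(BJ)/def2-SVP gives a barrier, counted from the separated molecules, that is 8.7 kcal/mol higher, in electronic energy in the gas phase.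

Now I change the basis set: B3LYP-D3(BJ)/def2-TZVP. The same saddle point now comes out with a 9.5 kcal/mol barrier above the separated molecules, in electronic energy at B3LYP-D3(BJ)/def2-TZVP//B3LYP-D3(BJ)/def2-SVP in the gas phase. For the two ends I note a reaction energy of -35.9 kcal/mol between the separate, relaxed molecules of the two sides, in electronic energy at B3LYP-D3(BJ)/def2-TZVP//B3LYP-D3(BJ)/def2-SVP in the gas phase. One shift remains to write down. With B3LYP-D3(BJ)/def2-SVP as the reference, B3LYP-D3(BJ)/def2-TZVP//B3LYP-D3(BJ)/def2-SVP gives a barrier, counted from the separated molecules, that is 3.4 kcal/mol higher, in electronic energy in the gas phase. Outside that comparison, ωB97M-V/def2-TZVP, which benchmarks usually find more accurate, gives this step a barrier of 13.2 kcal/mol and a reaction energy of -46.1 kcal/mol on the same geometries.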